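Look at the left side of this drawing, and at which groups sit on the reacting atoms: `C[C@H]1[C@@H](Br)[C@@H:4]2[C:3](=O)[O:8][C@H:6]1[CH:2]=[CH:7]2>>O=[C:3]=[O:8].C[C@H]1[C@@H](Br)[CH:4]=[CH:7][CH:2]=[CH:6]1`. The step drawn here, read from left to right, is a retro-Diels-Alder loss of carbon dioxide from the bicyclic adduct of a 2-pyrone and an alkene. What sits on C4? One hydrogen, the carbonyl carbon C3 of the cyclic ester, the alkene carbon C7, and the ring carbon that carries the bromine. And on C6? One hydrogen, the ester oxygen O8, the alkene carbon C2, and the ring carbon that carries the methyl group. C4 and C6 are the two bridgeheads, and three bridges of two atoms link them: C3 with O8, C7 with C2, and the pair of carbons bearing bromine and methyl. Which bonds break? Two: C4-C3 and C6-O8. The bridge of C3 and O8 leaves as carbon dioxide, where O8-C3 rises to a double bond and C3 bears only its two oxygens. What is new in the six-membered carbon ring? C4-C7 rises to a double bond, C2-C6 rises to a double bond, and C7-C2 drops to a single bond. Harmonic frequencies, geometries and energies all come from B3LYP-D3(BJ)/def2-SVP, gas phase; both barriers are heights above the reactant at its lowest located minimum; throughout this class one molecule passes through the saddle point. Vibrations keep half a quantum each even at absolute zero: the zero-point energy; its change on the way to the saddle point goes into the barrier. On this step a correction of -2.5 kcal/mol links the electronic barrier, 31.6 kcal/mol, to the barrier with zero-point energy, 29.1 kcal/mol. A median correction of -2.6 kcal/mol comes from 413 counted steps of the class; the range -2.7 kcal/mol to -2.4 kcal/mol covers four of five; the step told here lies inside that range. Expect a further step's barrier with zero-point energy to be its electronic barrier less 2.6 kcal/mol, with a margin of 0.2 kcal/mol, as in at least four of five counted steps of the class. The rule's answer for this step is 29.0 kcal/mol, the calculated barrier 29.1 kcal/mol; they part by 0.1 kcal/mol: inside the margin. On the same geometries the more reliable ωB97M-V/def2-TZVP gives this step an electronic barrier of 38.6 kcal/mol.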